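The question is how high the barrier of the step `C[C:8]1=[C:5](c2cccc([N+](=O)[O-])c2)[CH2:4]O[CH2:1]1>>C[c:8]1[c:5](-c2cccc([N+](=O)[O-])c2)[cH:4]o[cH:1]1.[H][H]` is, and how far it differs from one surrounding to another.

Start from the ring as drawn on the left. It has five atoms, one oxygen and four carbons. C8 carries a methyl group and C5 carries a phenyl ring with a nitro group at the meta position, and a double bond joins these two substituted carbons. Beside them stand two methylene carbons: C4 is bonded to C5, the carbon with the phenyl ring, and C1 is bonded to C8, the carbon with the methyl group. C4 and C1 are both bonded to the ring oxygen, so the oxygen lies between them. Each of these methylene carbons holds two hydrogens, and one of each pair is named here after its carbon: H4 on C4 and H1 on C1.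

Now compare the two sides of the arrow. On the right, C4 and C1 each hold one hydrogen, and H4 and H1 appear as a hydrogen molecule. H4-C4 breaks, C1-H1 breaks, and H4-H1 forms as the one new bond. Inside the ring, C4-C5 rises to a double bond, C8-C1 rises to a double bond, and C5-C8 drops to a single bond. The single double bond between the substituted carbons has given way to two double bonds, each running from a substituted carbon to a carbon attached to oxygen, and the ring is now a furan. The ring still has its five atoms, and the methyl group, the phenyl ring and the nitro group stand as they did on the left. All of these changes belong to one step, and its barrier is what remains to be answered.

Each number in a solvent rests on single points at the gas-phase geometries, in electronic energy at B3LYP-D3(BJ)/def2-SVP, and is set against the gas phase; the barrier is counted from the minimum at the reactant end of the path; up to 0.5 kcal/mol counts as about the same. For this step the calculation gives a barrier of 51.1 kcal/mol in the gas phase. The two ends of the step are the drawn structures: the dihydrofuran on one side, the furan and the hydrogen molecule on the other. The conductor-like model raises the barrier by 0.3 kcal/mol in acetonitrile and raises it by 0.2 kcal/mol in toluene: both count as about the same as in the gas phase. SMD raises the barrier by 0.4 kcal/mol in acetonitrile and raises it by 0.4 kcal/mol in toluene: both count as about the same as in the gas phase. Which of the two continuum models is used, the conductor-like one or SMD, moves the barrier by no more than 0.5 kcal/mol for either solvent. Charges are IAO charges. The named atoms are the ring carbons C1, C4, C5 and C8 and the hydrogens H1 and H4: at them H4-C4 and C1-H1 break, H4-H1 forms, C4-C5 and C8-C1 rise to double bonds, and C5-C8 drops to a single bond. At the transition state the named atoms bear 0.26 e less charge, signs aside, than at the reactant end of the path. Take 100 steps computed alike whose named atoms bear over 0.10 e less charge, signs aside, at the transition state: acetonitrile in the conductor-like model lowers the barrier in 31 of them, leaves it about the same in 35 and raises it in 34; this step is among the 35 with about the same barrier; in SMD acetonitrile leaves this step's barrier about the same.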